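Which bonds does the step `[N-:7]=[N+:4]=[O:3].COC(=O)CN1C(=O)[CH:8]=[CH:9]C1=O>>COC(=O)CN1C(=O)[C@@H:8]2[O:3][N:4]=[N:7][C@@H:9]2C1=O` make and change, atom by atom?

The step drawn here, read from left to right, is a 1,3-dipolar cycloaddition of nitrous oxide to an alkene.

Carbonyl groups sit next to both reacting carbons: C8 and C9 each carry one hydrogen and one carbonyl group of the imide. The alkene partner is a maleimide, a five-membered ring whose nitrogen bears a methylene group capped by a methyl ester. The other molecule, nitrous oxide, is a chain of three atoms, O3, N4 and N7, drawn with a double bond between each neighbouring pair, a formal positive charge on N4 and a formal negative charge on N7. Its two ends, O3 and N7, are the atoms that react, and N4 gains a bond to neither alkene carbon.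

On the product side one molecule stands, and it carries no formal charges. Two bonds form: O3-C8 joins the oxygen end of the chain to one alkene carbon, and N7-C9 joins the nitrogen end to the other. No bond breaks outright as drawn; C8-C9 drops to a single bond, and O3-N4 drops to a single bond. The new ring runs through O3, N4, N7, C9 and C8, with a double bond drawn between its two nitrogens. The product is bicyclic, its two five-membered rings sharing one edge. C8 and C9 are drawn as stereocentres, each with its configuration specified.

Geometries, harmonic frequencies and energies are all computed at B3LYP-D3(BJ)/def2-SVP in the gas phase; both reaction energies are taken between the separate, relaxed molecules of the two sides, the reactant side's energy being taken off the product side's; throughout this class two molecules become one; 298.15 K, every species an ideal gas at 1 atm.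

This step's reaction energy: -3.4 kcal/mol in electronic energy, 10.7 kcal/mol in free energy; the correction is +14.1 kcal/mol.

+12.4 kcal/mol is the entropy term by itself: two freely moving molecules have become one, which trades translation and rotation for vibration; beside the entropy term stands +1.7 kcal/mol of zero-point energy and thermal enthalpy.

Leaving the class aside and counting all 22,021 computed steps in which two molecules become one, none larger than 28 non-hydrogen atoms, +18.1 kcal/mol is the median correction, and from +16.1 kcal/mol to +19.7 kcal/mol lie four in five; for a step whose class is not counted, that gives: electronic reaction energy plus 18.1 kcal/mol, margin 2.0 kcal/mol. That margin comes from the classes counted, most of them cycloadditions, and does not hold for every class: many steps that join two molecules add only about 15 kcal/mol.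

Set apart as this class, 152 counted steps show a median correction of +14.3 kcal/mol, with +13.6 kcal/mol to +15.3 kcal/mol for four in five; the step told here stands inside that range.

On a further step of the class the estimate of the reaction energy in free energy is its electronic reaction energy plus 14.3 kcal/mol, give or take 1.0 kcal/mol, that range's farthest reach from its median; the two margins come from how far the corrections scatter; the error of the level itself is in neither.

On this step, by the count of molecules alone, -3.4 kcal/mol plus 18.1 kcal/mol gives 14.7 kcal/mol, 4.0 kcal/mol from the computed 10.7 kcal/mol: outside the count's margin of 2.0 kcal/mol.

By the class's median, -3.4 kcal/mol plus 14.3 kcal/mol, the estimate for this step is 10.9 kcal/mol: a gap of 0.2 kcal/mol to the computed 10.7 kcal/mol, inside the class's margin of 1.0 kcal/mol; on this step the class's rule is the closer of the two.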